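`CO[Si:4]C.Clc1cccc([SiH3:5])c1`

Question: how high is the barrier of this step, and which numbers may rightly be quoted under that name?

Si4 is bonded to two groups and no more, a methoxy group and a methyl group. Si5 is bonded to a benzene ring that carries chlorine in the meta position, and it bears three hydrogens, of which H5 is the one that moves. The reaction as drawn is `CO[Si:4]C.Clc1cccc([SiH3:5])c1>>CO[Si@@H:4](C)[SiH2:5]c1cccc(Cl)c1`. Reading across the arrow, Si4-Si5 forms, Si4-H5 forms and Si5-H5 breaks, all in the same step, so Si4 ends up with four different groups, while Si5 keeps its ring and two hydrogens.

As drawn, from left to right, this step is an insertion of a silylene into the Si-H bond of a hydrosilane.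

How high does the saddle point stand above the complex of the two partners? Does that height change with the kind of energy quoted? Does it change when the same geometries are taken to other levels? And where does the step lead?

The setting, unless another is named: electronic energy, ωB97M-V/def2-TZVP//B3LYP-D3(BJ)/def2-SVP, the gas phase, with a barrier measured from the complex of the two partners. For the step as drawn, the calculation finds a 12.6 kcal/mol barrier at ωB97M-V/def2-TZVP//B3LYP-D3(BJ)/def2-SVP in the gas phase, in electronic energy, above the complex of the two partners.

Zero-point energy is the vibrational energy that a molecule keeps even at absolute zero. With that term included, the step has a 12.2 kcal/mol barrier at ωB97M-V/def2-TZVP//B3LYP-D3(BJ)/def2-SVP in the gas phase, in electronic energy with zero-point energy, above the complex of the two partners. The barrier, counted from the complex of the two partners, moves by 0.4 kcal/mol when electronic energy with zero-point energy takes the place of electronic energy at B3LYP-D3(BJ)/def2-SVP in the gas phase: the two values count as about the same.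

Enthalpy is the next kind of energy, and here the saddle point stands at an 11.4 kcal/mol barrier at ωB97M-V/def2-TZVP//B3LYP-D3(BJ)/def2-SVP in the gas phase, in enthalpy, above the complex of the two partners. The barrier, counted from the complex of the two partners, falls by 1.2 kcal/mol when enthalpy takes the place of electronic energy at B3LYP-D3(BJ)/def2-SVP in the gas phase.

Free energy comes after that, and the computed value is a 12.9 kcal/mol barrier at ωB97M-V/def2-TZVP//B3LYP-D3(BJ)/def2-SVP in the gas phase, in free energy (harmonic, 1 atm), above the complex of the two partners. The barrier, counted from the complex of the two partners, moves by 0.3 kcal/mol when free energy (harmonic, 1 atm) takes the place of electronic energy at B3LYP-D3(BJ)/def2-SVP in the gas phase: the two values count as about the same. The treatment of the low modes is the next choice, and it yields a 12.9 kcal/mol barrier at ωB97M-V/def2-TZVP//B3LYP-D3(BJ)/def2-SVP in the gas phase, in free energy (low modes after Grimme, 1 atm), above the complex of the two partners. The standard state is the last choice: the step shows a 12.9 kcal/mol barrier at ωB97M-V/def2-TZVP//B3LYP-D3(BJ)/def2-SVP in the gas phase, in free energy (harmonic, 1 M), above the complex of the two partners, and beside it stands a 12.9 kcal/mol barrier at ωB97M-V/def2-TZVP//B3LYP-D3(BJ)/def2-SVP in the gas phase, in free energy (low modes after Grimme, 1 M), above the complex of the two partners.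

Now the geometries stay as they are, and the level of the energy calculation changes. The barrier in electronic energy above the complex of the two partners in the gas phase, always with the saddle point and the minima on both sides as optimised at B3LYP-D3(BJ)/def2-SVP, comes to 15.7 kcal/mol at B3LYP-D3(BJ)/def2-SVP, 15.5 kcal/mol at B3LYP-D3(BJ)/6-31G(d), 13.1 kcal/mol at ωB97X-D/def2-SVP, 10.4 kcal/mol at ωB97X-D/def2-TZVP and 12.6 kcal/mol at ωB97M-V/def2-TZVP. From B3LYP-D3(BJ)/def2-SVP to B3LYP-D3(BJ)/6-31G(d)//B3LYP-D3(BJ)/def2-SVP the barrier, counted from the complex of the two partners, moves by 0.2 kcal/mol: the two values count as about the same; both barriers are in electronic energy in the gas phase. From B3LYP-D3(BJ)/def2-SVP to ωB97X-D/def2-SVP//B3LYP-D3(BJ)/def2-SVP the barrier, counted from the complex of the two partners, falls by 2.6 kcal/mol; both barriers are in electronic energy in the gas phase. From B3LYP-D3(BJ)/def2-SVP to ωB97X-D/def2-TZVP//B3LYP-D3(BJ)/def2-SVP the barrier, counted from the complex of the two partners, falls by 5.3 kcal/mol; both barriers are in electronic energy in the gas phase.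

The step has a -31.3 kcal/mol reaction energy at B3LYP-D3(BJ)/def2-SVP in the gas phase, in electronic energy, between the minima at the two ends of the path. It also shows a -32.5 kcal/mol reaction energy at ωB97M-V/def2-TZVP//B3LYP-D3(BJ)/def2-SVP in the gas phase, in electronic energy, between the minima at the two ends of the path.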